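Student: How high is the barrier of this step, and what margin do I keep on a further step like it?

Tutor: The reactant carries a hydroxyl group, a methyl group and two ketone groups on one carbon ring, and the step reads: `C[C:8]1=[C:1](O)C[C:4](=O)[C:7]1=O>>C[C:8](=[C:7]=O)[C@:1]1(O)C[C:4]1=O`. The bonds that change in this step: a carbon-carbon bond forms, a carbon-carbon bond breaks, a carbon-carbon single bond becomes a double bond and a carbon-carbon double bond becomes a single bond; the members of its class, steps that start from one molecule, drawn from two public data sets and recomputed here, share this pattern. Membership goes by the changing bonds and by which of them share an atom, not by what else the molecule bears; the largest member has 10 non-hydrogen atoms.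

The ring of the reactant has five atoms: C1, C8, C7, C4 and a methylene carbon that links C1 to C4. C1 bears the hydroxyl group and is double-bonded to C8, which bears the methyl group; these two atoms are the enol part of the ring. C4 and C7 are neighbouring ketone carbons, each with its own oxygen. In this step C4-C1 forms across the ring and C7-C4 breaks. C7-C8 rises to a double bond and C1-C8 drops to a single bond. At the saddle point the reacting atoms C1, C4, C7 and C8 form a ring of four atoms. The product holds a new three-membered ring of C1, C4 and the methylene carbon, with C4 as its ketone carbon and the hydroxyl group on C1. C1 also bears C8, now the methyl-bearing end of a ketene whose carbonyl carbon is C7.

Measured from the minimum at the reactant end of the path, the two barriers share one level, B3LYP-D3(BJ)/def2-SVP in the gas phase, which also gave geometries and harmonic frequencies; in this class one molecule passes through the saddle point. To the electronic barrier is added the change in zero-point energy, the energy that a molecule's vibrations keep even at absolute zero. This step's barrier goes from 82.0 kcal/mol in electronic energy to 79.1 kcal/mol with zero-point energy: by -2.9 kcal/mol. 812 of this class's steps give a median correction of -2.6 kcal/mol; their middle four fifths span -3.5 kcal/mol to -1.4 kcal/mol; the step told here lies inside that range. For a further step of the class: its electronic barrier less 2.6 kcal/mol, margin 1.2 kcal/mol: enough in at least four of five counted steps. For this step the median correction gives 79.4 kcal/mol, the computed barrier 79.1 kcal/mol: a gap of 0.3 kcal/mol, inside the margin.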